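`CC(=O)[C:7]#[N+:1][O-:4].C/[CH:6]=[CH:5]/C(F)(F)F`

Five atoms carry all the change at the saddle point: C7, N1 and O4 from `CC(=O)C#[N+][O-]`, and C6 and C5 from `C/C=C/C(F)(F)F`. With labels the step reads `CC(=O)[C:7]#[N+:1][O-:4].C/[CH:6]=[CH:5]/C(F)(F)F>>CC(=O)[C:7]1=[N:1][O:4][C@H:5](C(F)(F)F)[C@H:6]1C`.

In the first molecule C7 bears an acetyl group and is drawn with a triple bond to N1, which holds a formal positive charge; O4 next to it holds the negative one. In the second molecule C6 bears a methyl group and C5 the trifluoromethyl group, on opposite sides of the double bond. C7-C6 forms and O4-C5 forms, so two new bonds appear in the same step. C7-N1 drops to a double bond, and C6-C5 drops to a single bond. The product `CC(=O)C1=NO[C@H](C(F)(F)F)[C@H]1C` has the oxygen joined to the carbon with the trifluoromethyl group, and the methyl-bearing carbon joined to the carbon with the acetyl group.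

The saddle point and the minima on both sides were optimised at B3LYP-D3(BJ)/def2-SVP; every other level named below is a single point on those structures. How high is the barrier at the level of the optimisation? What does each of the other levels give for it? And how much energy does the ring closure set free?

To fix the convention, what follows is electronic energy at B3LYP-D3(BJ)/def2-SVP in the gas phase wherever nothing else is named, with each barrier counted from the separated molecules. For the approach of the two molecules the calculation gives a barrier of 6.6 kcal/mol in electronic energy above the separated molecules at B3LYP-D3(BJ)/def2-SVP in the gas phase. On the same structures this step shows a barrier of 9.9 kcal/mol in electronic energy above the separated molecules at B3LYP-D3(BJ)/def2-TZVP//B3LYP-D3(BJ)/def2-SVP in the gas phase. Next comes a barrier of 9.4 kcal/mol in electronic energy above the separated molecules at M06-2X/6-31G(d)//B3LYP-D3(BJ)/def2-SVP in the gas phase. Then there is a barrier of 13.8 kcal/mol in electronic energy above the separated molecules at M06-2X/def2-TZVP//B3LYP-D3(BJ)/def2-SVP in the gas phase. A further single point yields a barrier of 9.8 kcal/mol in electronic energy above the separated molecules at PBE0-D3(BJ)/def2-TZVP//B3LYP-D3(BJ)/def2-SVP in the gas phase. The sixth value is a barrier of 11.4 kcal/mol in electronic energy above the separated molecules at ωB97M-V/def2-TZVP//B3LYP-D3(BJ)/def2-SVP in the gas phase.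

Now the reaction energies, in the same order of levels. The optimised structures lead to a -46.0 kcal/mol reaction energy in electronic energy between the separate, relaxed molecules of the two sides at B3LYP-D3(BJ)/def2-SVP in the gas phase. The computed value next in line is a -40.7 kcal/mol reaction energy in electronic energy between the separate, relaxed molecules of the two sides at B3LYP-D3(BJ)/def2-TZVP//B3LYP-D3(BJ)/def2-SVP in the gas phase. After that stands a -57.3 kcal/mol reaction energy in electronic energy between the separate, relaxed molecules of the two sides at M06-2X/6-31G(d)//B3LYP-D3(BJ)/def2-SVP in the gas phase. Then comes a -49.7 kcal/mol reaction energy in electronic energy between the separate, relaxed molecules of the two sides at M06-2X/def2-TZVP//B3LYP-D3(BJ)/def2-SVP in the gas phase. The ring closure also has a -49.0 kcal/mol reaction energy in electronic energy between the separate, relaxed molecules of the two sides at PBE0-D3(BJ)/def2-TZVP//B3LYP-D3(BJ)/def2-SVP in the gas phase. The list closes with a -52.9 kcal/mol reaction energy in electronic energy between the separate, relaxed molecules of the two sides at ωB97M-V/def2-TZVP//B3LYP-D3(BJ)/def2-SVP in the gas phase.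

What remains is the distance of each barrier from the one at the level of the optimisation. In electronic energy in the gas phase, the change from B3LYP-D3(BJ)/def2-SVP to B3LYP-D3(BJ)/def2-TZVP//B3LYP-D3(BJ)/def2-SVP raises the barrier, counted from the separated molecules, by 3.4 kcal/mol. In electronic energy in the gas phase, the change from B3LYP-D3(BJ)/def2-SVP to M06-2X/6-31G(d)//B3LYP-D3(BJ)/def2-SVP raises the barrier, counted from the separated molecules, by 2.9 kcal/mol. In electronic energy in the gas phase, the change from B3LYP-D3(BJ)/def2-SVP to M06-2X/def2-TZVP//B3LYP-D3(BJ)/def2-SVP raises the barrier, counted from the separated molecules, by 7.2 kcal/mol. In electronic energy in the gas phase, the change from B3LYP-D3(BJ)/def2-SVP to PBE0-D3(BJ)/def2-TZVP//B3LYP-D3(BJ)/def2-SVP raises the barrier, counted from the separated molecules, by 3.2 kcal/mol. In electronic energy in the gas phase, the change from B3LYP-D3(BJ)/def2-SVP to ωB97M-V/def2-TZVP//B3LYP-D3(BJ)/def2-SVP raises the barrier, counted from the separated molecules, by 4.8 kcal/mol.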